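Imagine you are the forecaster. You have the structures in front of you, along with the bonds that change, the level and the medium, and you have no number from any calculation. This is what you see: `CC[C:3](=[O:7])/[C:9](OC(F)(F)F)=[C:4](/C)[O:1][C:2](C)=O>>CC/[C:3]([O:7][C:2](C)=O)=[C:9](\OC(F)(F)F)[C:4](C)=[O:1]`

The step drawn here, read from left to right, is a 1,5-shift of an acyl group between the two oxygens of an enol ester of a 1,3-dicarbonyl compound.

Let us read the drawing together, atom by atom. On the left, C2 is the carbonyl carbon of an acetyl group and is bonded to O1. O1 is attached to C4, which also bears a methyl group and is double-bonded to C9. C9 bears the trifluoromethoxy group and is joined to C3, and C3 bears an ethyl group and the carbonyl oxygen O7. On the right, the acetyl group is attached to O7, and O1 is the carbonyl oxygen of C4. You can list the changes from the drawing alone. O7-C2 forms and O1-C2 breaks. C3-C9 rises to a double bond and C4-O1 rises to a double bond. O7-C3 drops to a single bond and C9-C4 drops to a single bond.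

What would you forecast from that? The forecaster reasoned that C2 would be handed from O1 to O7 across the chain C4, C9, C3. It pictured C2 between the two oxygens in a roughly trigonal bipyramidal fashion, which is mistaken, since C2 has too few neighbours for that shape and would be closer to tetrahedral. The forecaster judged that the two ends would be very nearly equal in energy. It concluded that the transition state should be central. It assumed that both carbon-oxygen bonds would be stretched beyond a normal single bond but still clearly bonding. The forming bond should be marginally the longer of the two. And the barrier? The forecaster reasoned that the ester group would partly lose its conjugation on the way up. C2 should also have to turn tetrahedral-like while the conjugated chain reorganised. The forecaster expected the trifluoromethoxy group to make O7 slightly less nucleophilic, and that should add to the barrier.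

Now open the calculation. The level is ωB97M-V/def2-TZVP//B3LYP-D3(BJ)/def2-SVP in the gas phase and the energies are given in free energy (low modes after Grimme, 1 M), unless something else is named; a barrier is counted from the minimum at the reactant end of the path. The path runs in one stage, and its saddle point has a single imaginary frequency of 372i cm-1. For the balance of the step, the calculation has a 1.0 kcal/mol reaction energy in free energy (low modes after Grimme, 1 M) between the minima at the two ends of the path at ωB97M-V/def2-TZVP//B3LYP-D3(BJ)/def2-SVP in the gas phase.

How high is the climb? The computed answer is a 15.2 kcal/mol barrier in free energy (low modes after Grimme, 1 M) above the minimum at the reactant end of the path at ωB97M-V/def2-TZVP//B3LYP-D3(BJ)/def2-SVP in the gas phase. The blind forecast of 28.0 kcal/mol for the barrier in free energy (low modes after Grimme, 1 M) above the minimum at the reactant end of the path at ωB97M-V/def2-TZVP//B3LYP-D3(BJ)/def2-SVP in the gas phase was 12.8 kcal/mol too high.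

Next, go to the two bonds at C2. On the forming side the path arrives at O7-C2 at 1.39 Å at the product end of the path, and on its way there it passes through O7-C2 at 1.76 Å at the transition state. The forecast of 1.95 Å for O7-C2 was 0.19 Å too long. On the breaking side the path sets out from O1-C2 at 1.39 Å at the reactant end of the path and passes through O1-C2 at 1.77 Å at the transition state. The forecast of 1.90 Å for O1-C2 was 0.13 Å too long, which counts as a hit.

Now the bonding itself. The bond orders are of Wiberg's kind, in the IAO basis and the charges are IAO charges, at B3LYP-D3(BJ)/def2-SVP. What happens on the atom being handed over? You read a charge of 0.54 e on C2 at the reactant end of the path and a charge of 0.55 e on C2 at the transition state. How far has each bond come? At C2 you find a bond order of 0.46 for O7-C2 and a bond order of 0.44 for O1-C2. Along the carbon chain there stand a bond order of 1.31 for C3-C9 and a bond order of 1.31 for C9-C4. The links from the chain to its two oxygens carry a bond order of 1.42 for C4-O1 and a bond order of 1.41 for O7-C3.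

Put those into progress along the path. O7-C2 stands at 47% of its change in bond order, and O1-C2 stands at 54% of its change in bond order. On average the two forming and breaking bonds stand at 51% of their change in bond order, with a synchronicity of 0.93 at the transition state. The blind forecast that the transition state would be central holds: the saddle point is central.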